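`C[c:2]1[cH:7][cH:1]c(=O)o[cH:4]1.CN(C)C(=O)[C:3]#[CH:9]`

Two bonds have to be made, C1-C9 and C4-C3, and what is given up elsewhere is bond order alone, in the reaction `C[c:2]1[cH:7][cH:1]c(=O)o[cH:4]1.CN(C)C(=O)[C:3]#[CH:9]>>CN(C)C(=O)[C:3]1=[CH:9][C@@H:1]2C(=O)O[C@H:4]1[C:2](C)=[CH:7]2`. As drawn, from left to right, this step is a Diels-Alder reaction of a 2-pyrone with an alkyne.

What does the pyrone bring? Its six-membered ring holds C1, C7, C2, C4, a ring oxygen and a carbonyl carbon, with the oxygen bonded to C4 and the carbonyl carbon bonded to C1. The four carbons C1, C7, C2 and C4 make up the diene, with C1 and C4 at its ends: double bonds lie at C1-C7 and C2-C4, and C7-C2 joins them. C1, C7 and C4 each carry a hydrogen, and C2 carries a methyl group.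

What does the alkyne bring? C3 and C9 share the triple bond. C9 is the terminal carbon and carries a hydrogen; C3 carries the dimethylamide group, attached through its carbonyl carbon.

Which atom meets which? The labels pair C1 with C9 and C4 with C3. The hydrogen-bearing alkyne carbon meets the diene end beside the carbonyl carbon, and the amide-bearing alkyne carbon meets the diene end beside the ring oxygen.

What happens to the bonds already there? C1-C7 drops to a single bond, C2-C4 drops to a single bond, C7-C2 rises to a double bond, and C9-C3 drops from a triple to a double bond.

What is new in the product? A six-membered carbon ring runs through C1, C9, C3, C4, C2 and C7, and the carbonyl carbon and ring oxygen of the pyrone now bridge it from C1 to C4, as a bicyclic lactone. C1 and C4 are the bridgeheads, each with its hydrogen. The dimethylamide group sits on C3 of the new double bond to C9, and the methyl group sits on C2 of the new double bond to C7.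

Barriers from the separated molecules, in electronic energy, in the gas phase, on geometries optimised at B3LYP-D3(BJ)/def2-SVP. The barrier of this step: 17.9 kcal/mol at M06-2X/def2-TZVP; 17.2 kcal/mol at ωB97M-V/def2-TZVP; the move, -0.7 kcal/mol. That move has a median of -0.6 kcal/mol in its class (77 steps computed alike) and runs from -0.9 kcal/mol to +0.1 kcal/mol in eight of ten: this step lies inside that span. For a next step of this class computed alike: add the class's median to the barrier at M06-2X/def2-TZVP and allow for 0.7 kcal/mol: in eight of ten or more of these steps the sum lay that near the barrier at ωB97M-V/def2-TZVP. For this step too the sum came within the allowance: 17.3 kcal/mol, 0.1 kcal/mol from its barrier at ωB97M-V/def2-TZVP; with nothing added the two barriers lie 0.7 kcal/mol apart; this step is one of the 77 steps counted.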